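`FC(F)(F)c1ccc(/[CH:9]=[CH:2]/[CH2:3][SiH3:6])cc1`

Si6-C9 has to form and Si6-C3 has to break in `FC(F)(F)c1ccc(/[CH:9]=[CH:2]/[CH2:3][SiH3:6])cc1>>FC(F)(F)c1ccc([C@@H:9]([CH:2]=[CH2:3])[SiH3:6])cc1`. Silicon leaves C3 and arrives at C9, at the other end of the chain C3, C2, C9. In the same step C3-C2 rises to a double bond and C2-C9 drops to a single bond.

The partner reaction, `O=C/[CH:9]=[CH:2]/[CH2:3][SiH3:6]>>O=C[C@@H:9]([CH:2]=[CH2:3])[SiH3:6]`, changes the same four bonds under the same labels. The two reactants differ in one group, and that group stands on C9. In `FC(F)(F)c1ccc(/[CH:9]=[CH:2]/[CH2:3][SiH3:6])cc1` C9 bears a 4-(trifluoromethyl)phenyl group, and in `O=C/[CH:9]=[CH:2]/[CH2:3][SiH3:6]` it bears a formyl group. C9 is itself a reacting atom: it takes on the new bond to Si6. What does a change at this position do to the barrier? And what becomes of the two bonds at silicon at the transition state?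

The barrier comes first. Unless something else is named, an energy here is an electronic energy at ωB97M-V/def2-TZVP on geometries from B3LYP-D3(BJ)/def2-SVP in the gas phase, and a barrier is counted from the reactant at its lowest located minimum. In the calculation, from the 4-(trifluoromethyl)phenyl member to the formyl member the barrier in electronic energy above the reactant at its lowest located minimum at ωB97M-V/def2-TZVP//B3LYP-D3(BJ)/def2-SVP in the gas phase goes down by 4.0 kcal/mol, from 46.8 kcal/mol to 42.8 kcal/mol.

Now for the transition states, and the bond to look at next is Si6-C9, at the atom that carries the changed group. The bond orders are of Wiberg's kind, in the IAO basis, at B3LYP-D3(BJ)/def2-SVP. Set side by side, the two members are about the same in the Si6-C9 distance, the mean share of their change in bond order that the two forming and breaking bonds have made and the synchronicity, all at the transition state.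

Si6-C3 is the bond at C3, two atoms along the chain from C9. How long is it at the saddle point of each member? The optimised structures have Si6-C3 measuring 2.43 Å at the transition state of the 4-(trifluoromethyl)phenyl member, beside Si6-C3 measuring 2.46 Å at the transition state of the formyl member.

How do the two bonds at silicon compare within one member? Si6-C3 at the transition state of the 4-(trifluoromethyl)phenyl member, 2.43 Å, is longer than Si6-C9, 2.35 Å, and Si6-C3 at the transition state of the formyl member, 2.46 Å, is longer than Si6-C9, 2.37 Å.

Which of the two has moved further in each case? At the transition state of the 4-(trifluoromethyl)phenyl member, Si6-C9 is less advanced than Si6-C3, and at the transition state of the formyl member, Si6-C9 is less advanced than Si6-C3.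

Where on the path does the saddle point stand? The transition state is central in both members.

Where does the step end, once silicon sits on C9 and the new double bond lies between C2 and C3? For the two products, the reaction energy in electronic energy between the separate, relaxed molecules of the two sides at ωB97M-V/def2-TZVP//B3LYP-D3(BJ)/def2-SVP in the gas phase for the 4-(trifluoromethyl)phenyl member, 4.5 kcal/mol, and that for the formyl member, 4.6 kcal/mol, are about the same.

The method of the geometries gives barriers of its own, and the barrier in electronic energy above the reactant at its lowest located minimum at B3LYP-D3(BJ)/def2-SVP in the gas phase for the 4-(trifluoromethyl)phenyl member, 47.5 kcal/mol, is higher than that for the formyl member, 43.2 kcal/mol.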